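Start with the two molecules as drawn. In `N[C:4](N)=[CH2:2]` the carbon C4 bears two amino groups and is doubly bonded to the methylene carbon C2. In `O=[CH:3][CH3:6]` the carbon C3 carries the carbonyl oxygen, a hydrogen and the methyl carbon C6. The product `N[C:4](N)([CH2:2][CH:3]=O)[CH3:6]` keeps both amino groups on C4 and keeps the aldehyde group at C3.

Which bonds must change to get there? C2-C3 forms and C4-C6 forms, while C6-C3 breaks. The methyl group therefore moves from the aldehyde carbon to the carbon with the two amino groups. C4-C2 drops to a single bond. The four reacting atoms C2, C3, C6 and C4 make up a ring of four atoms at the transition state.

What would one expect from the structures alone? The forecaster reasoned that the two amino groups push electron density onto C2, so that C2 should attack the aldehyde carbon as the opening event. It thought that this part should cost little energy. The forecaster pictured the methyl shift as the expensive part, since an alkyl group should migrate poorly. It expected C6-C3 to stretch before C4-C6 gains strength, because the carbonyl oxygen could absorb electron density as C3 lets go. The forecaster concluded that the transition state should sit late, with the methyl group in the middle of its transfer. It expected a path in two stages through one saddle point, and a high barrier in the absence of any solvent.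

Two conventions are needed for the walk along the path. On the energies, what follows is electronic energy at B3LYP-D3(BJ)/def2-SVP in the gas phase wherever nothing else is named, with each barrier counted from the complex of the two partners. On the bonds, bond orders are Wiberg bond orders in the IAO basis.

Where do the atoms stand while the methylene carbon and the aldehyde carbon are closing in? The thing to look at is the contact between C2 and C3, set against the bond that holds the methyl group: 24% into the stretch of the path in which the bonds change, the electronic energy at B3LYP-D3(BJ)/def2-SVP in the gas phase stands at 25.1 kcal/mol above the complex of the two partners; C4-C6 is 2.74 Å long (bond order 0.00), C2-C3 is 1.90 Å long (0.47), C6-C3 is 1.54 Å long (0.97). At this level, and counted from the complex, the opening attack costs more energy than the forecaster expected.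

What comes next is the methyl carbon itself, which sits between its old partner and its new one. There, 75% into that stretch the energy stands at 46.1 kcal/mol; C4-C6 is 2.24 Å long (bond order 0.48), C2-C3 is 1.53 Å long (0.95), C6-C3 is 2.26 Å long (0.20).

Where between these points does the top of the path lie? In the calculation, the transition state comes at 62% of the stretch of the path in which the bonds change. On its position: the blind forecast that the transition state would be late does not hold: judged by how far the bond changes have come, the transition state is central.

Do the bonds change one after the other? For the two new bonds, along the path C4-C6 lags behind C2-C3. For the new bond and the breaking one, along the path C6-C3 lags behind C2-C3. As to the two bonds of the methyl carbon, the blind forecast that C6-C3 would change before C4-C6 along the path has the numbers leaning its way: they put C6-C3 ahead, though not by enough on every measure for a firm call. The forecast that the path would run in two stages does not hold: the path has a single stage.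

How high is the climb? The saddle point stands for a barrier of 51.3 kcal/mol in electronic energy above the complex of the two partners at B3LYP-D3(BJ)/def2-SVP in the gas phase. A single-point energy on the same geometries yields a barrier of 55.2 kcal/mol in electronic energy above the complex of the two partners at ωB97M-V/def2-TZVP//B3LYP-D3(BJ)/def2-SVP in the gas phase. Concerning the height, the blind forecast of 55.0 kcal/mol for the barrier in electronic energy above the complex of the two partners at B3LYP-D3(BJ)/def2-SVP in the gas phase lies 3.7 kcal/mol over the calculated value.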